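The forecaster could see the structures, the bonds that change, the level and the medium, and it could see no number of the calculation. The reaction as drawn is `CC(C)(C)O[C@:11](Oc1ccccc1)([N@H+:8](Cc1ccccc1)[C@@H]1CN[C@H](C(=O)N2CCC[C@H]2C#N)C1)[O-:1].c1[nH:3][c:4](=[O:2])ccc1>>c1(ccccc1)C[N:8]([C@@H]1CN[C@H](C(=O)N2[C@@H](CCC2)C#N)C1)[C@:11](Oc1ccccc1)([OH:1])OC(C)(C)C.[n:3]1cccc[c:4]1[OH:2]`. The drawing shows a proton relay by way of 2-pyridone which converts a zwitterionic tetrahedral adduct into the neutral one.

In the substrate, C11 bears a tert-butoxy group, a phenoxy group, O1 and N8. O1 carries the formal negative charge, and N8 carries the formal positive charge along with H8. N8 also bears a benzyl group and a carbon of a five-membered ring. In the pyridone, N3 carries H3 and C4 carries O2. Two bonds form, O1-H3 and H8-O2, and two break, N8-H8 and N3-H3.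

The forecaster reasoned that in the gas phase an alkoxide next to an ammonium centre would be very unstable. It expected neutralising this charge separation to release a large driving force, and the tautomer penalty of the pyridone should offset only a small part of it. The reactants should then sit in a shallow well with N3-H3 and N8-H8 stretched. Zero-point loss along the two stretching modes should reduce the barrier further, and the free energy correction should change little. The forecaster reasoned that the alkoxide would be the strongest base present. The step should also release energy, so H3 should lie near the midpoint of N3 and O1 and slightly closer to N3. The forecaster expected N3-H3 to be clearly stretched.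

The neural network potential OrbMol v2 gave both geometries and energies. Barriers count from the path's first minimum, in gas-phase free energy (low modes treated after Grimme, at 298 K and 1 atm); in that minimum the molecules form one complex.

For the energy balance, the step has a reaction energy of 0.1 kcal/mol between the two end minima, the products staying together as one complex. At this level and between these minima, the step falls short of the large driving force that the forecaster expected. The climb to the saddle point comes out as a barrier of 3.8 kcal/mol. The blind guess of 3.0 kcal/mol for the barrier lies 0.8 kcal/mol under the calculated value. The barrier counts from one arrangement and conformer of the partners, and a lower one is not ruled out.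

The next question is the proton H8 on N8. In the reactant the computation finds an N8-H8 distance of 1.05 Å at the path's reactant end. The saddle point has N8-H8 of length 1.23 Å in the transition state and H8-O2 measuring 1.28 Å at the saddle point. In the product the calculated structure has H8-O2 of length 1.00 Å at the product end. Bond orders are Wiberg's, computed with GFN2-xTB. Around H8 the saddle point shows N8-H8 with a bond order of 0.51 at the transition state and H8-O2 with a bond order of 0.37. Around H3 it shows N3-H3 with a bond order of 0.40 and O1-H3 with a bond order of 0.46. Beside these four stand C11-O1 with a bond order of 1.14 and O2-C4 with a bond order of 1.31.

The remaining question is the proton H3 on N3. In the reactant the optimised structure shows N3-H3 of length 1.04 Å at the path's reactant end. At the saddle point this bond comes out with N3-H3 at 1.30 Å in the transition state. The guess of 1.22 Å for N3-H3 is 0.08 Å shorter than the calculated value. In the product the bond to O1 shows O1-H3 at 1.00 Å at the path's end. The saddle point gives O1-H3 of length 1.18 Å in the transition state. The guess of 1.30 Å for O1-H3 is 0.12 Å longer than the calculated value. The potential was fitted to ωB97M-V/def2-TZVPD. The energy of the saddle point was lowered by three tenths of a kcal/mol, to match DFT on related steps.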